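I look at the drawn reaction: `[C:1](c1c(C#N)ncn1[C@H]1[C@H](O)[C@@H]([C@H](S1)CO)O)#[CH:9].[N+:7](=[N:5]C1CCCCC1)=[N-:8]>>[n:5]1(C2CCCCC2)[c:1](-c2n(cnc2C#N)[C@H]2[C@H](O)[C@@H]([C@@H](CO)S2)O)[cH:9][n:8][n:7]1`. I read the left side. C1 is bonded to a carbon of an imidazole ring. C1 and C9 share a triple bond, and C9 carries a hydrogen. The same imidazole carries a cyano group and, on a nitrogen, a sulfur-containing ring with hydroxyl groups. In the azide, N5 is bonded to the cyclohexane ring, N7 to N5, and N8 to N7. Now the right side. C9-N8 forms. C1-N5 forms. C1, C9, N8, N7 and N5 make one ring in the product. I commit to that reading. This is a cycloaddition of an azide to a terminal alkyne that gives the 1,5-triazole.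

I take the blind forecast next. The forecaster had the structures, the changing bonds, the method and what was asked, but no number. The forecaster reasoned that azide and alkyne must both bend before much bonding is repaid. It argued that the electron-withdrawing ring should lower the alkyne acceptor orbitals and trim the barrier slightly. The cyclohexyl group next to the heteroaryl group should cost some repulsion. The imidazole should also have to twist aside. The forecaster thought the sugar-like ring should add to that cost. Attraction between the bound partners should be partly lost, and that should add to the barrier. The forecaster concluded with one figure for the barrier.

The forecaster pictured C9 as the electrophilic site of the polarised alkyne and as its unhindered end. It expected C9-N8 to be the shorter forming bond at the saddle point. Repulsion between the cyclohexyl group and the imidazole should hold C1-N5 back. The forecaster concluded with one length for each forming bond.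

Now I turn to the calculation. Energies and coordinates were computed with a neural network potential, OrbMol v2. The potential was built to copy ωB97M-V with def2-TZVPD. A small network taught on related steps at the potential's target DFT level corrected geometries and energies alike. Counting starts at the partners' complex, in gas-phase electronic energy.

I take the energy now. The step needs a 24.9 kcal/mol barrier. The blind guess of 21.0 kcal/mol for the barrier ended up 3.9 kcal/mol too low. I also note a reaction energy that comes to -69.4 kcal/mol, between the path's two minima. The barrier counts from a single arrangement and conformer of the partners, and a lower one may exist.

Next I fix the product picture. It has C9-N8 of length 1.35 Å at the path's end and C1-N5 measuring 1.35 Å at the end of the path.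

I move to the saddle point. Bond orders (Wiberg) and charges are those of GFN2-xTB. The forming bonds show C9-N8 with a bond order of 0.30 at the transition state and C1-N5 with a bond order of 0.23. The alkyne and azide bonds show C9-C1 with a bond order of 2.50, N5-N7 with a bond order of 1.55 and N7-N8 with a bond order of 1.99.

Now the distances in that same picture. I read C9-N8 measuring 2.11 Å in the transition structure. The guess of 2.03 Å for C9-N8 ended up 0.08 Å too short. The other forming bond shows C1-N5 of length 2.14 Å at the saddle point. The guess of 2.20 Å for C1-N5 turned out 0.06 Å too long.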